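`C/[N:3]=[C:7](C(F)F)/[CH:9]=[C:4](/C)[O:2][C:8](C)=O`

N3-C8 must form and O2-C8 must break in the reaction `C/[N:3]=[C:7](C(F)F)/[CH:9]=[C:4](/C)[O:2][C:8](C)=O>>C[N:3](/[C:7](C(F)F)=[CH:9]\[C:4](C)=[O:2])[C:8](C)=O`. As drawn, from left to right, this step is a 1,5-shift of an acyl group from oxygen to nitrogen. The reactant is an open chain that holds an imine and an enol acetate. N3 carries a methyl group and is doubly bonded to C7. C7 carries a difluoromethyl group and is singly bonded to C9, a carbon with one hydrogen. C9 is doubly bonded to C4, which carries a methyl group and O2. O2 is singly bonded to C8, the carbon of the acetyl group, and C8 also carries a carbonyl oxygen and a methyl group. The acetyl group therefore stands on O2 at one end of the reacting chain, and N3 stands at the other end, with the three carbons C4, C9 and C7 between them. One bond forms and one breaks: N3-C8 forms, and O2-C8 breaks. Along the chain, N3-C7 drops to a single bond, C7-C9 rises to a double bond, C9-C4 drops to a single bond, and C4-O2 rises to a double bond. Every hydrogen stays on its atom, and neither drawn structure has a formal charge. In the product `C[C:4](=[O:2])/[CH:9]=[C:7](/C(F)F)[N:3](C)[C:8](C)=O`, N3 is an amide nitrogen that bears the methyl group, the acetyl group and C7; C4 and O2 form the carbonyl of a methyl ketone; and C7-C9 is the new carbon-carbon double bond. Geometries from B3LYP-D3(BJ)/def2-SVP; on them electronic energies in the gas phase, barriers from the reactant at its lowest located minimum. From M06-2X/def2-TZVP to ωB97M-V/def2-TZVP this step's barrier goes from 9.7 kcal/mol to 9.1 kcal/mol: by -0.6 kcal/mol. Of its class 96 steps are computed alike: for them that move has a median of -0.8 kcal/mol, and eight of ten lie between -1.8 kcal/mol and -0.5 kcal/mol: this step lies inside that span. A next step of this class computed alike: its barrier at M06-2X/def2-TZVP plus the class's median, give or take 1.0 kcal/mol, is what to expect at ωB97M-V/def2-TZVP: it held in eight of ten or more of these steps. On this step itself 9.7 kcal/mol with the median added gives 8.9 kcal/mol, 0.2 kcal/mol from the 9.1 kcal/mol at ωB97M-V/def2-TZVP: within that allowance; taken as it is, the barrier at M06-2X/def2-TZVP misses that at ωB97M-V/def2-TZVP by 0.6 kcal/mol; this step is itself among the 96 steps counted.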